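Which bonds change in `C[B:3](C)[CH2:5]/[CH:6]=[CH:7]\c1ccc([N+](=O)[O-])cc1>>C[B:3](C)[C@H:7](c1ccc([N+](=O)[O-])cc1)[CH:6]=[CH2:5]`, and how high is the barrier?

The bond to be made is B3-C7, and the bond to be broken is B3-C5. As drawn, from left to right, this step is a 1,3-borotropic shift of an allylboron compound.

Let us take the left side slowly. Boron B3 has three bonds: two to methyl groups and the third to C5, a methylene carbon. C5 is joined by a single bond to C6, and C6 is joined by a double bond to C7. C6 and C7 each bear one hydrogen. C7 also bears a benzene ring, and that ring carries a nitro group at the para position, opposite the ring carbon joined to C7. The double bond is drawn cis, with C5 and the ring on the same side of it. The nitro group is drawn with a positive formal charge on nitrogen and a negative one on one oxygen, and the molecule as a whole is neutral.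

Both sides hold the same atoms, so the product is an isomer of the reactant, and one molecule gives one molecule. The carbons C5, C6 and C7 form a chain of three, and boron stands at one end of it on the left and at the other end on the right. Two further bonds change in the same step: C5-C6 rises to a double bond, and C6-C7 drops to a single bond. The bonds of the two methyl groups, the ring and the nitro group are the same on both sides.

New in the product is a double bond at the end of the chain, with C5 now a methylene end bearing two hydrogens. C7 now bears boron, the ring, C6 and one hydrogen, four different substituents, and it is drawn as a stereocentre, which the reactant lacks.

Counted from the reactant at its lowest located minimum; in this class one molecule passes through the saddle point; all at B3LYP-D3(BJ)/def2-SVP, geometries and harmonic frequencies too, as an ideal gas at 298.15 K and 1 atm. Added here are the changes in zero-point energy and thermal enthalpy and the entropy term, which is minus the temperature times the change in entropy. This reaction's barrier: 16.7 kcal/mol in electronic energy, 20.7 kcal/mol in free energy; the correction is +4.0 kcal/mol. By itself the entropy term is +3.9 kcal/mol: on one molecule's way to the saddle point, translation and nearly all rotation stay as they were. In the 131 reactions counted for this class the median correction is +2.8 kcal/mol, four in five from +1.4 kcal/mol to +4.1 kcal/mol; here it lies inside that range. Adding 2.8 kcal/mol to the electronic barrier of each of these reactions gave the one in free energy to within 1.4 kcal/mol in at least four cases in five: the margin to keep. 16.7 kcal/mol plus 2.8 kcal/mol makes 19.5 kcal/mol; computed: 20.7 kcal/mol; the gap, 1.2 kcal/mol, lies inside the margin.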